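`O=[c:4]1[o:3][c:9](-c2cccc(Cc3ccccc3)c2)[n:7][s:2]1`

Let us start at the board with the ring itself, before anything moves. It has five atoms: S2, C4, O3, C9 and N7. C4 stands between S2 and O3 and carries the exocyclic carbonyl oxygen. C9 stands between O3 and N7 and carries a phenyl ring, and that ring bears a benzyl group. N7 closes the ring by its bond to S2. Here is the step as drawn: `O=[c:4]1[o:3][c:9](-c2cccc(Cc3ccccc3)c2)[n:7][s:2]1>>O=[C:4]=[O:3].c1ccc(Cc2cccc([C:9]#[N+:7][S-:2])c2)cc1`. As drawn, from left to right, this step is a loss of carbon dioxide from a 1,3,4-oxathiazol-2-one to a nitrile sulfide. Two ring bonds break, C9-O3 and S2-C4, and the atoms C4 and O3 leave with the exocyclic oxygen.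

What would we say from these structures alone? The forecaster reasoned that the ring starts out stabilised, with its carbonyl conjugated into it. It expected that both ring bonds would have to be paid for in a single transition state before the stabilisation of carbon dioxide came back. The aryl group on C9 should ease the barrier slightly, and the remote benzyl group should do essentially nothing. For the overall energy, the forecaster argued that carbon dioxide would be strongly stabilising. It also expected the nitrile sulfide to be a high-energy dipole, so the fragmentation should end up uphill in electronic energy.

Now we need to agree on what we mean by the barrier, since one saddle point can carry several numbers. Barriers are counted from the reactant at its lowest located minimum; unless something else is named they are given in electronic energy, in the gas phase, at ωB97M-V/def2-TZVP//B3LYP-D3(BJ)/def2-SVP. On that convention the calculation arrives at a barrier of 41.0 kcal/mol in electronic energy above the reactant at its lowest located minimum at ωB97M-V/def2-TZVP//B3LYP-D3(BJ)/def2-SVP in the gas phase. The blind forecast of 33.0 kcal/mol for the barrier in electronic energy above the reactant at its lowest located minimum at ωB97M-V/def2-TZVP//B3LYP-D3(BJ)/def2-SVP in the gas phase was 8.0 kcal/mol too low.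

Let us keep the same saddle point and walk through the kinds of energy. Including zero-point energy, we write down a barrier of 39.0 kcal/mol in electronic energy with zero-point energy above the reactant at its lowest located minimum at ωB97M-V/def2-TZVP//B3LYP-D3(BJ)/def2-SVP in the gas phase. Next on the board goes a barrier of 39.5 kcal/mol in enthalpy above the reactant at its lowest located minimum at ωB97M-V/def2-TZVP//B3LYP-D3(BJ)/def2-SVP in the gas phase. Moving on to free energy, we get a barrier of 37.5 kcal/mol in free energy (harmonic, 1 atm) above the reactant at its lowest located minimum at ωB97M-V/def2-TZVP//B3LYP-D3(BJ)/def2-SVP in the gas phase. Our treatment of the low modes then gives a barrier of 38.0 kcal/mol in free energy (low modes after Grimme, 1 atm) above the reactant at its lowest located minimum at ωB97M-V/def2-TZVP//B3LYP-D3(BJ)/def2-SVP in the gas phase. A standard state is the reference concentration at which each dissolved species enters a free energy. Changing that reference, we have a barrier of 37.5 kcal/mol in free energy (harmonic, 1 M) above the reactant at its lowest located minimum at ωB97M-V/def2-TZVP//B3LYP-D3(BJ)/def2-SVP in the gas phase. The matching entry with the low modes treated after Grimme is a barrier of 38.0 kcal/mol in free energy (low modes after Grimme, 1 M) above the reactant at its lowest located minimum at ωB97M-V/def2-TZVP//B3LYP-D3(BJ)/def2-SVP in the gas phase.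

Now we hold the geometries still and change the method. Keeping the structures of the saddle point and of the minima on both sides as B3LYP-D3(BJ)/def2-SVP gave them, the barrier in electronic energy above the reactant at its lowest located minimum in the gas phase is 33.5 kcal/mol at B3LYP-D3(BJ)/def2-SVP, 37.6 kcal/mol at M06-2X/6-311+G(d,p), 40.4 kcal/mol at PBE0-D3(BJ)/def2-TZVP, 37.6 kcal/mol at ωB97X-D/6-311+G(d,p) and 41.0 kcal/mol at ωB97M-V/def2-TZVP. Let us take these one at a time. Going from B3LYP-D3(BJ)/def2-SVP to M06-2X/6-311+G(d,p)//B3LYP-D3(BJ)/def2-SVP, in electronic energy in the gas phase, raises the barrier, counted from the reactant at its lowest located minimum, by 4.1 kcal/mol. Going from B3LYP-D3(BJ)/def2-SVP to PBE0-D3(BJ)/def2-TZVP//B3LYP-D3(BJ)/def2-SVP, in electronic energy in the gas phase, raises the barrier, counted from the reactant at its lowest located minimum, by 6.9 kcal/mol. Going from B3LYP-D3(BJ)/def2-SVP to ωB97X-D/6-311+G(d,p)//B3LYP-D3(BJ)/def2-SVP, in electronic energy in the gas phase, raises the barrier, counted from the reactant at its lowest located minimum, by 4.1 kcal/mol.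

Where does the step lead? We write down a reaction energy in electronic energy between the minima at the two ends of the path at ωB97M-V/def2-TZVP//B3LYP-D3(BJ)/def2-SVP in the gas phase that comes to 17.1 kcal/mol. Beside it we put a reaction energy in electronic energy between the minima at the two ends of the path at B3LYP-D3(BJ)/def2-SVP in the gas phase that comes to 8.3 kcal/mol. We also have a reaction energy in electronic energy between the separate, relaxed molecules of the two sides at ωB97M-V/def2-TZVP//B3LYP-D3(BJ)/def2-SVP in the gas phase that comes to 21.7 kcal/mol. The blind forecast of 8.0 kcal/mol for the reaction energy in electronic energy between the separate, relaxed molecules of the two sides at ωB97M-V/def2-TZVP//B3LYP-D3(BJ)/def2-SVP in the gas phase was 13.7 kcal/mol too low.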